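The forecaster judged the chlorine-bearing ring of this reaction a poor electrophile. The reaction as drawn is `c1(-c2ccccc2)n(c([c:7](n1)[Cl:8])CO)Cc1ccc(-c2c(C(O)=O)cccc2)cc1.[NH2:4]CCC>>[c:7]1([NH2+:4]CCC)nc(-c2ccccc2)n(c1CO)Cc1ccc(-c2ccccc2C(O)=O)cc1.[Cl-:8]`. In kind, the step is an attack of a neutral amine at a heteroaryl carbon that bears chlorine. The substrate holds a five-membered ring with two nitrogen atoms. C7 of that ring bears Cl8, and N4 is the amine nitrogen of the propylamine. A phenyl group stands on the ring carbon between the two nitrogens, and a hydroxymethyl group stands on the ring carbon next to C7. The benzyl group on the other ring nitrogen bears a second aryl ring with a carboxylic acid group. Between the two sides C7-N4 forms and C7-Cl8 breaks. In the product N4 bears a formal positive charge, and Cl8 appears as a chloride anion.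

The forecaster reasoned that the imidazole ring would be electron rich. It reasoned that the benzyl-substituted nitrogen would donate further density. The forecaster thought that attack at C7 would push electrons mainly onto the neighbouring ring carbon. The nitrogen adjacent to C7 should help only inductively. The forecaster reasoned that without a base the proton would stay on nitrogen. The forecaster argued that nothing would stabilise the resulting charge separation except the attraction inside the developing ion pair. It reasoned that the negative charge would have no good place to rest, and it concluded that a stable addition intermediate was unlikely. A single late transition state should then appear, with the charge strongly separated. The forecaster inferred its barrier from this picture, with some compensation expected from the attraction between the ammonium-like nitrogen and the leaving chloride. That transition state should resemble the ion pair. The forecaster pictured C7-N4 as well formed there and C7-Cl8 as strongly stretched.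

Both energies and geometries were produced by the neural network potential OrbMol v2. Barriers count from the separate molecules, as gas-phase electronic energy, save where noted. For this step the computation yields a barrier of 36.2 kcal/mol. The blind forecast of 50.0 kcal/mol for the barrier was 13.8 kcal/mol too high. GFN2-xTB provided charges and Wiberg bond orders. The saddle point carries a bond order of 0.42 for C7-N4 at the transition state and a bond order of 0.69 for C7-Cl8. Between the two partners, the propylamine has given up charge at the saddle point, and the substrate has taken up charge at the saddle point. The path was traced from one initial conformer.

Turning to the forming bond, the product shows C7-N4 measuring 1.45 Å at the end of the path. The saddle point has C7-N4 measuring 1.87 Å at the saddle point. The forecast of 1.72 Å for C7-N4 lay 0.15 Å too short. Concerning the breaking bond, the reactant shows C7-Cl8 of length 1.72 Å in the path's first minimum. The optimised saddle point shows C7-Cl8 measuring 2.00 Å at the transition state. The forecast of 2.40 Å for C7-Cl8 proved 0.40 Å too long. The potential aims to copy ωB97M-V in def2-TZVPD. To match DFT on steps of this kind, the energy of the saddle point was lowered by three tenths of a kcal/mol.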